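`COC[C:5](C)=[CH2:9].FC(F)(F)[C:6](=[O:2])[O:1][OH:7]`

Start from the drawing. C5 carries a methyl group and a methoxymethyl group, and C9 is the bare methylene end of the double bond. On the peracid, C6 bears a trifluoromethyl group, the carbonyl oxygen O2 and O1, and O1 is tied to O7, which holds H7. The reaction as drawn: `COC[C:5](C)=[CH2:9].FC(F)(F)[C:6](=[O:2])[O:1][OH:7]>>COC[C@@:5]1(C)[CH2:9][O:7]1.FC(F)(F)[C:6]([OH:2])=[O:1]`. The step drawn here, read from left to right, is an epoxidation of an alkene by a peracid (the Prilezhaev reaction). So O7 has to part from O1 and from its hydrogen and end up on both alkene carbons: C9-O7 and C5-O7 form, O7-O1 and O7-H7 break, and H7-O2 forms. In the drawing, C9-C5 drops to a single bond, C6-O2 drops to a single bond and O1-C6 rises to a double bond.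

From these structures the forecaster reasoned that the two alkyl substituents on C5 would make the double bond moderately nucleophilic. The ether oxygen would dampen that slightly. The trifluoromethyl group was expected to make the peroxide oxygen very electrophilic and the departing acid a good leaving group. The barrier should therefore be lower than for an unactivated peroxyacid. For the overall energy, the forecaster argued that a weak oxygen-oxygen bond would be exchanged for two strong carbon-oxygen bonds. It reasoned that a stronger hydroxyl bond would form as the carbon-carbon pi bond went. The reaction should come out clearly downhill.

How high is the saddle point? What follows is electronic energy at ωB97M-V/def2-TZVP on geometries from B3LYP-D3(BJ)/def2-SVP in the gas phase, with each barrier counted from the separated molecules, wherever nothing else is named. Here the step has a barrier of 14.5 kcal/mol at ωB97M-V/def2-TZVP//B3LYP-D3(BJ)/def2-SVP in the gas phase, in electronic energy, above the separated molecules. The blind forecast of 14.0 kcal/mol for the barrier in electronic energy above the separated molecules at ωB97M-V/def2-TZVP//B3LYP-D3(BJ)/def2-SVP in the gas phase lies 0.5 kcal/mol under the calculated value and counts as a hit.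

Same saddle point, other kinds of energy. Zero-point energy comes in here, and the calculation has a barrier of 14.5 kcal/mol at ωB97M-V/def2-TZVP//B3LYP-D3(BJ)/def2-SVP in the gas phase, in electronic energy with zero-point energy, above the separated molecules. The heat of activation is the gap between saddle point and reactants once zero-point, thermal and pressure-volume terms are counted in. As an enthalpy, the step shows a barrier of 14.6 kcal/mol at ωB97M-V/def2-TZVP//B3LYP-D3(BJ)/def2-SVP in the gas phase, in enthalpy, above the separated molecules. Free energy brings a barrier of 25.9 kcal/mol at ωB97M-V/def2-TZVP//B3LYP-D3(BJ)/def2-SVP in the gas phase, in free energy (harmonic, 1 atm), above the separated molecules. The low-mode treatment after Grimme gives a barrier of 27.5 kcal/mol at ωB97M-V/def2-TZVP//B3LYP-D3(BJ)/def2-SVP in the gas phase, in free energy (low modes after Grimme, 1 atm), above the separated molecules. Now the standard state. The harmonic treatment has a barrier of 24.0 kcal/mol at ωB97M-V/def2-TZVP//B3LYP-D3(BJ)/def2-SVP in the gas phase, in free energy (harmonic, 1 M), above the separated molecules. The low-mode treatment has a barrier of 25.6 kcal/mol at ωB97M-V/def2-TZVP//B3LYP-D3(BJ)/def2-SVP in the gas phase, in free energy (low modes after Grimme, 1 M), above the separated molecules.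

So far every count has started at the separated molecules. The other start is the complex of the two partners. Counted from the complex of the two partners the barrier in electronic energy at B3LYP-D3(BJ)/def2-SVP in the gas phase is 8.5 kcal/mol higher than counted from the separated molecules. One caution: in a basis of this size each partner borrows the other's basis functions once the two are close, which lowers the complex and the transition state by a few kcal/mol against the separated molecules (basis-set superposition). Counted from the complex of the two partners, the step has a barrier of 20.1 kcal/mol at ωB97M-V/def2-TZVP//B3LYP-D3(BJ)/def2-SVP in the gas phase, in electronic energy, above the complex of the two partners. In enthalpy, the complex as zero yields a barrier of 18.9 kcal/mol at ωB97M-V/def2-TZVP//B3LYP-D3(BJ)/def2-SVP in the gas phase, in enthalpy, above the complex of the two partners. With the Grimme low modes in free energy, the same zero yields a barrier of 20.3 kcal/mol at ωB97M-V/def2-TZVP//B3LYP-D3(BJ)/def2-SVP in the gas phase, in free energy (low modes after Grimme, 1 atm), above the complex of the two partners.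

Now where the step leads. The path ends with a reaction energy of -61.5 kcal/mol at ωB97M-V/def2-TZVP//B3LYP-D3(BJ)/def2-SVP in the gas phase, in electronic energy, between the minima at the two ends of the path. The same path has a reaction energy of -61.9 kcal/mol at B3LYP-D3(BJ)/def2-SVP in the gas phase, in electronic energy, between the minima at the two ends of the path. The reaction has a reaction energy of -54.5 kcal/mol at ωB97M-V/def2-TZVP//B3LYP-D3(BJ)/def2-SVP in the gas phase, in electronic energy, between the separate, relaxed molecules of the two sides. The blind forecast of -52.0 kcal/mol for the reaction energy in electronic energy between the separate, relaxed molecules of the two sides at ωB97M-V/def2-TZVP//B3LYP-D3(BJ)/def2-SVP in the gas phase lies 2.5 kcal/mol over the calculated value.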